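`c1cc2c(s1)c(O)c(C([NH:3][N:1]1[CH2:2][CH2:5][O:7][CH2:4][CH2:6]1)=O)c(n2Cc1ccccc1)=O`

Let us begin with what sits next to the moving part: N1 carries N3, N3 carries an amide carbonyl, and that carbonyl leads to a fused thiophene-pyridone core with a hydroxyl on one side, a ring carbonyl on the other and a benzyl group on the ring nitrogen. Here is the whole molecule on the board: `c1cc2c(s1)c(O)c(C([NH:3][N:1]1[CH2:2][CH2:5][O:7][CH2:4][CH2:6]1)=O)c(n2Cc1ccccc1)=O`. The moving part is the saturated ring on N1, C2-C5-O7-C4-C6-N1, with O7 across from N1. No bond forms or breaks: this is a morpholine ring leaving its chair. In the chair, N3 on N1 is axial. The path starts from this chair, which need not be the lower one. The ring begins as a chair and ends as a twist-boat. A neural network potential named OrbMol v2 provided both geometries and energies.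

The forecaster began with the ring itself, reasoning that its carbon-oxygen and carbon-nitrogen bonds, shorter than those of an all-carbon ring, stiffened the chair a little. Leaving the chair meant eclipsing around C2-C5 and C4-C6 and distorting the angles, which set a sizeable barrier for an unstrained ring of this type and put a twist-boat well above the chair. This start was then judged to be something other than the best chair, as N3 met mild contacts with the axial hydrogens on C5 and C4, softened by the compact, nearly planar N3 and, the forecaster mistakenly thought, by the hydrogen-free O7, which lies across the ring and takes no part in these contacts. Part of that strain was thought to ease as the ring twisted and N3 splayed outward, trimming both the barrier and the energy of the end. The hydrazide link seemed to add little, as the lone pair on N1 lay roughly perpendicular to that on N3 and rotation about N1-N3 let the twist-boat keep this arrangement. The hydrogen on N3 was taken to be held by the neighbouring ring carbonyl and the hydroxyl by the amide carbonyl, leaving the bicyclic part and the benzyl group as spectators. On these grounds the forecaster committed to a barrier and an uphill change a little below the unstrained values.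

The zero is the starting form, with gas-phase electronic energy. On the board we now write a barrier of 9.8 kcal/mol for the path out of the chair. The path was traced from one initial conformer. The guess of 10.0 kcal/mol for the barrier ended up 0.2 kcal/mol too high. The end lies 5.0 kcal/mol above the start. For end minus start the guess came to 5.5 kcal/mol, 0.5 kcal/mol too high. The twist-boat sits behind a barrier of 4.8 kcal/mol for the way back. The potential mimics ωB97M-V with def2-TZVPD. At the transition state the total pucker of the ring comes to 0.54 Å; it is 0.55 Å in the chair and 0.75 Å in the twist-boat. At the transition state the total of the bond angles around N1 comes to 330°; it is about 330° in the chair and about 330° in the twist-boat. The opposite chair lies beyond this step and was not computed.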